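Bonds to make in `O=[C:5]=[CH:6]F.CC(C)[CH:9]=[C:4]=O>>CC(C)[C@H:9]1[C:5](=O)[C@@H:6](F)[C:4]1=O`: new C6-C4 and new C5-C9. C6-C5 drops to a single bond, and C9-C4 drops to a single bond; no bond is lost outright.

The step drawn here, read from left to right, is a [2+2] cycloaddition of two ketenes to a cyclobutane-1,3-dione.

Left side, two ketenes. `O=[C:5]=[CH:6]F` is fluoroketene: C5 is its central carbon, double-bonded to oxygen and to C6, and C6 carries one fluorine and one hydrogen. `CC(C)[CH:9]=[C:4]=O` is isopropylketene: C4 is its central carbon, double-bonded to oxygen and to C9, and C9 carries one hydrogen and the isopropyl group. Right side, one molecule, `CC(C)[C@H:9]1[C:5](=O)[C@@H:6](F)[C:4]1=O`, with a four-membered all-carbon ring. C4 and C5 are its two carbonyl carbons, linked through C6 on one side and through C9 on the other. Each ketene brings one carbon-carbon double bond into the ring. Each new bond joins the central carbon of one ketene to the substituted end of the other: on C6-C4 the central carbon is C4, on C5-C9 it is C5. C6 and C9 are drawn as stereocentres, each with a defined configuration.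

The comparison is of electronic energies in the gas phase; reaction energies are differences between the separate, relaxed molecules of the two sides; one set of geometries, optimised at B3LYP-D3(BJ)/def2-SVP, serves both levels. From B3LYP/def2-SVP to B3LYP-D3(BJ)/def2-SVP this step's reaction energy goes from -33.5 kcal/mol to -38.7 kcal/mol: a shift of -5.2 kcal/mol. For this class (52 counted steps), shifts run from -7.9 kcal/mol to -5.2 kcal/mol in eight cases of ten, with a median of -7.3 kcal/mol; this step, not one of those counted, lies at the upper end of that span. On a further step of the class, the estimate of the reaction energy at B3LYP-D3(BJ)/def2-SVP is the value at B3LYP/def2-SVP less 7.3 kcal/mol, usually to within 2.1 kcal/mol (how far the span above reaches from its median); the margin tells how well the one level can stand in for the other in this class, not how accurate either is. On this step: -33.5 kcal/mol less 7.3 kcal/mol gives -40.8 kcal/mol; the calculation at B3LYP-D3(BJ)/def2-SVP has -38.7 kcal/mol; 2.1 kcal/mol apart, inside the margin.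

How often such an estimate holds was counted on some computed cases of the class; for further cases it may hold less often.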